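Start with the drawing of `C/[CH:4]=[CH:1]/[C:9](=[O:5])[NH2:6]`. A methyl group sits on C4, the outer end of the alkene. C1 is the inner alkene carbon, and it is bonded to the carbonyl carbon C9. That carbon carries O5 as a double bond and the amino nitrogen N6 as a single bond, so the reacting atoms belong to a primary amide joined to an alkene.

The product is `C[C@H:4]([CH:1]=[C:9]=[O:5])[NH2:6]`. Here the amino group stands on C4, next to the methyl group, and C4 has become a stereocentre. Reading one drawing against the other gives the changes. N6-C4 forms. C9-N6 breaks. C1-C4 drops to a single bond. C9-C1 rises to a double bond. What remains on C9 is a pair of double bonds, one to C1 and one to O5. The nitrogen has walked from one end of a chain of three carbons to the other end, all in a single step. At the saddle point the reacting atoms form a ring of four atoms: N6, C9, C1 and C4.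

Two things are open for anyone who wants to use such a result. How high is the climb to that four-membered arrangement? And how much does the number move when the same structures are re-evaluated with other methods?

One convention comes in front of any number: what follows is electronic energy at B3LYP-D3(BJ)/def2-SVP in the gas phase wherever nothing else is named, with each barrier counted from the minimum at the reactant end of the path. For the climb itself the calculation gives a barrier of 59.5 kcal/mol in electronic energy above the minimum at the reactant end of the path at B3LYP-D3(BJ)/def2-SVP in the gas phase. For the energy of the product end it gives a reaction energy of 24.2 kcal/mol in electronic energy between the minima at the two ends of the path at B3LYP-D3(BJ)/def2-SVP in the gas phase.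

Now the same functional with its dispersion term taken off. The calculation then gives a barrier of 60.0 kcal/mol in electronic energy above the minimum at the reactant end of the path at B3LYP/def2-SVP//B3LYP-D3(BJ)/def2-SVP in the gas phase. On that comparison, at B3LYP-D3(BJ)/def2-SVP, in electronic energy, the D3(BJ) dispersion term moves the barrier, counted from the minimum at the reactant end of the path, by 0.5 kcal/mol, which counts as about the same.

Next comes another functional, with another basis set. Here the calculation gives a barrier of 62.2 kcal/mol in electronic energy above the minimum at the reactant end of the path at M06-2X/def2-TZVP//B3LYP-D3(BJ)/def2-SVP in the gas phase, beside a reaction energy of 22.0 kcal/mol in electronic energy between the minima at the two ends of the path at M06-2X/def2-TZVP//B3LYP-D3(BJ)/def2-SVP in the gas phase. Set against the starting value, going from B3LYP-D3(BJ)/def2-SVP to M06-2X/def2-TZVP//B3LYP-D3(BJ)/def2-SVP, in electronic energy in the gas phase, raises the barrier, counted from the minimum at the reactant end of the path, by 2.7 kcal/mol.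

One further functional is left, with that same second basis set. It yields a barrier of 60.6 kcal/mol in electronic energy above the minimum at the reactant end of the path at ωB97M-V/def2-TZVP//B3LYP-D3(BJ)/def2-SVP in the gas phase, and with it a reaction energy of 22.2 kcal/mol in electronic energy between the minima at the two ends of the path at ωB97M-V/def2-TZVP//B3LYP-D3(BJ)/def2-SVP in the gas phase. Against the starting value, going from B3LYP-D3(BJ)/def2-SVP to ωB97M-V/def2-TZVP//B3LYP-D3(BJ)/def2-SVP, in electronic energy in the gas phase, raises the barrier, counted from the minimum at the reactant end of the path, by 1.1 kcal/mol.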